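`[c:9]1([S:11]C)[c:3]([c:12]([NH2:1])[n:10](-c2c(cc(cc2Cl)C(F)(F)F)Cl)n1)-[c:2]1[c:5](ccc[cH:8]1)C([F:6])(F)F`

We begin at C3-C2, the bond between the carbon C3 of the five-membered ring and the benzene carbon C2, and everything in this story turns about it: `[c:9]1([S:11]C)[c:3]([c:12]([NH2:1])[n:10](-c2c(cc(cc2Cl)C(F)(F)F)Cl)n1)-[c:2]1[c:5](ccc[cH:8]1)C([F:6])(F)F`. The motion is a biaryl-type turn through the plane. Of the four atoms beside the axis, C5 bears a trifluoromethyl group, C8 bears a hydrogen, C9 bears a sulfur substituent and C12 bears an amino group. We chalk the far benzene ring on N10 in one corner of the board, with its chlorines and its trifluoromethyl group, and give our attention to the pair of rings joined at C3-C2.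

The forecaster, with only the drawing and the motion in hand, saw that all but one of the flanking positions were occupied and took the rings to rest somewhat short of perpendicular, drawn in by residual conjugation and weak contacts from the amino group. It reasoned that the flat form would carry the trifluoromethyl group past the amino group and H8 past the sulfur, the easier passage, as the alternative forced trifluoromethyl against sulfur. It counted the meeting of fluorine and amino group as the main cost, softened by the outward splay of the five-membered ring, by tilting and pyramidalizing at the amino group, and by rotation of the trifluoromethyl group to present a gap between fluorines. It allowed a little help from a weak hydrogen bond between H1 and F6, and it looked for stretching of the moving bond and bending of both rings. It treated sulfur against H8 as a moderate second penalty, eased by the long bond from sulfur to C9. All told, it settled on a substantial barrier, though below that of a comparable six-membered biaryl.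

Now the calculation takes over the board. Both energies and geometries were produced by a neural network potential, OrbMol v2. We walk the path frame by frame. The angle between the two ring planes goes from about 80° at the outset to 3° at the top and to about 80° at the finish. On the twist at the start the forecaster gave 72°, which is about 8° too narrow. C3-C2 is 1.48 Å at the outset, 1.50 Å at the top and 1.48 Å at the finish. At the outset the angle C3-C2-C5 is 123°, at the top 131°, at the finish 123°.

Next we mark the crossing itself. At the top C9 faces C8 and C12 faces C5. At the top the torsion angle C9-C3-C2-C5 comes to 178°. Where C9 passes C8, the nearest approach is S11···H8 at 2.12 Å. Where C12 passes C5, H1···F6 closes to 1.87 Å at the top. C12-N1 turns as well on the way. The potential imitates ωB97M-V in def2-TZVPD.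

With the geometry on the board, we turn to the energy column. The zero is the first minimum, with gas-phase electronic energy. The path runs through a saddle point 19.2 kcal/mol above the start. The path was followed from one initial conformer. We set the forecast beside that figure: on the barrier the forecaster gave 18.0 kcal/mol, which is 1.2 kcal/mol too low. End minus start comes to 0.0 kcal/mol, and the two count as level. Only this passage was computed, not the one that brings C9 past C5.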